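`COC(=O)[C:3]1=[CH:9][C@H:1]2[C:2](=O)[O:11][C@@H:5]1[C:8](C1CC1)=[CH:6]2`

Take the bonds C1-C2 and C5-O11, and read them in this reaction: `COC(=O)[C:3]1=[CH:9][C@H:1]2[C:2](=O)[O:11][C@@H:5]1[C:8](C1CC1)=[CH:6]2>>COC(=O)[c:3]1[cH:9][cH:1][cH:6][c:8](C2CC2)[cH:5]1.O=[C:2]=[O:11]`. The step drawn here, read from left to right, is a retro-Diels-Alder loss of carbon dioxide from the bicyclic adduct of a 2-pyrone and an alkyne.

What has to go? C1-C2 breaks and C5-O11 breaks. What is new on the product side? You will find no bond there between two atoms that were apart in the reactant.

Now the molecules, one at a time. On the left stands a single molecule, and you can read it as a six-membered carbon ring spanned by a two-atom bridge. The bridgeheads are C1 and C5, and each carries one hydrogen. The bridge runs from C1 to C2, which bears a carbonyl oxygen, and on to O11, which is bonded to C5. What about the other two links between the bridgeheads? Along one, C1 is bonded to C9, C9-C3 is drawn as a double bond, and C3, which carries the methyl ester group, is bonded to C5. Along the other, C1 is bonded to C6, C6-C8 is drawn as a double bond, and C8, which carries the cyclopropyl group, is bonded to C5.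

And the right side? Two molecules stand there. One is a benzene ring made of C1, C9, C3, C5, C8 and C6, in which C5 bears its hydrogen between the ester carbon C3 and the cyclopropyl carbon C8. The other is carbon dioxide, made of C2, its carbonyl oxygen and O11, and there O11-C2 rises to a double bond.

A reaction energy is the difference between the separate, relaxed molecules of the two sides; both levels are run on one set of geometries, from B3LYP-D3(BJ)/def2-SVP; the comparison is of electronic energies in the gas phase. At B3LYP/def2-SVP this step's reaction energy is -50.9 kcal/mol; at B3LYP-D3(BJ)/def2-SVP it is -44.8 kcal/mol; that is a shift of +6.1 kcal/mol. Among the 367 steps counted for this class, the shift has a median of +5.7 kcal/mol, eight of ten from +5.4 kcal/mol to +6.4 kcal/mol; this step, one of those counted, lies inside that span. For a further step in this class, add 5.7 kcal/mol to its reaction energy at B3LYP/def2-SVP to estimate the one at B3LYP-D3(BJ)/def2-SVP; 0.7 kcal/mol is the margin, as far as that span reaches from the median; the margin is on the shift between the two levels alone, not on how accurate either level is. Applied to this step, the rule turns -50.9 kcal/mol into -45.2 kcal/mol (plus 5.7 kcal/mol), against -44.8 kcal/mol at B3LYP-D3(BJ)/def2-SVP, 0.4 kcal/mol away, inside the margin.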